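`C[N+:9](=[CH2:2])[N-:5]C(=O)C(F)(F)F.COC[CH:1]=[CH2:7]>>COC[C@@H:1]1[CH2:2][N:9](C)[N:5](C(=O)C(F)(F)F)[CH2:7]1`

`C[N+:9](=[CH2:2])[N-:5]C(=O)C(F)(F)F.COC(=O)O[CH:1]=[CH2:7]>>COC(=O)O[C@@H:1]1[CH2:2][N:9](C)[N:5](C(=O)C(F)(F)F)[CH2:7]1`

The two reactions drawn here belong to one class: read from left to right, each is a 1,3-dipolar cycloaddition of an azomethine imine to an alkene.

What stays the same in the methoxymethyl member and the methoxycarbonyloxy member is the azomethine imine. Its chain of three atoms runs C2, N9, N5: C2 is a methylene carbon joined to N9 by a double bond, N9 carries a methyl group and the positive formal charge, and N5 carries the negative formal charge and a trifluoroacetyl group. The alkene is built alike in both up to its substituent: C1 and C7 share the double bond, and C7 is a terminal methylene carbon. In both reactions, C2-C1 forms and N5-C7 forms. C2-N9 drops to a single bond, and C1-C7 drops to a single bond; no pair of bonded atoms comes apart.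

The one group that is changed stands on C1, an atom that gains a bond. In the methoxymethyl member, it is attached to C1 through its methylene carbon, which carries the ether oxygen and, beyond that, a methyl group. In the methoxycarbonyloxy member, it is attached to C1 through an oxygen atom, which leads on to a carbonyl carbon bearing a methoxy group.

Each product is neutral and holds a saturated five-membered ring of three carbon atoms and two adjacent nitrogen atoms. The ring runs C1, C2, N9, N5, C7 and closes back to C1, with the methyl group on N9, the trifluoroacetyl group on N5 and the varied group on C1, a stereocentre as drawn.

A gap is called only where it is larger than 1.0 kcal/mol; the kind of energy and the medium stay the same throughout: electronic energy, in the gas phase; the energies at both levels rest on the geometries optimised at B3LYP-D3(BJ)/def2-SVP; for either member a barrier is the height above the separated molecules.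

At B3LYP-D3(BJ)/def2-SVP the calculation gives 2.1 kcal/mol for the methoxymethyl member and 4.8 kcal/mol for the methoxycarbonyloxy member: the methoxymethyl member has the lower barrier, by 2.7 kcal/mol.

At ωB97M-V/def2-TZVP, the methoxymethyl member has a barrier of 8.8 kcal/mol and the methoxycarbonyloxy member one of 11.5 kcal/mol; the methoxymethyl member's is the lower by 2.7 kcal/mol.

Going from B3LYP-D3(BJ)/def2-SVP to ωB97M-V/def2-TZVP, the barrier of the methoxymethyl member moves by +6.7 kcal/mol, that of the methoxycarbonyloxy member by +6.7 kcal/mol; the gap, the methoxycarbonyloxy member's barrier less the methoxymethyl member's, stays at +2.7 kcal/mol: unchanged to the tenth.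

Among 105 counted pairs that 134 reactions of the class form, a barrier's move has a median size of 5.4 kcal/mol, a gap's move one of 0.4 kcal/mol, and eight of ten gaps move by no more than 0.9 kcal/mol; 79 of the pairs have a gap that is called at B3LYP-D3(BJ)/def2-SVP: at ωB97M-V/def2-TZVP the order is kept in 70 of these, turned round in 1 and too close to call in 8; this pair is one of those counted.

With a further pair of the class in view, carry the gap over from B3LYP-D3(BJ)/def2-SVP to ωB97M-V/def2-TZVP unchanged and allow 0.9 kcal/mol, which covers eight cases of ten; against a gap's 0.4 kcal/mol, a barrier's own median move is 5.4 kcal/mol: twice as much or more; how true either level is lies outside these numbers.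

Worked on this pair: a move of 0.0 kcal/mol, within the allowance of 0.9 kcal/mol; and the order stands: the lower barrier is the methoxymethyl member's at B3LYP-D3(BJ)/def2-SVP and at ωB97M-V/def2-TZVP.

How often such an estimate holds was counted on some computed cases of the class; for further cases it may hold less often.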